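`C[Si](C)(C)O/[CH:7]=[CH:8]/[CH:3]=[CH2:9].N#C[C:6]#[CH:5]`

The bonds to be made are C9-C5 and C7-C6, in `C[Si](C)(C)O/[CH:7]=[CH:8]/[CH:3]=[CH2:9].N#C[C:6]#[CH:5]>>C[Si](C)(C)O[C@@H:7]1[CH:8]=[CH:3][CH2:9][CH:5]=[C:6]1C#N`, and none has to break. What else has to change? C3-C8 rises to a double bond, C9-C3 drops to a single bond, and C8-C7 drops to a single bond. C5-C6 is a triple bond in `[CH:5]#[C:6]C#N` and a double bond in `C[Si](C)(C)O[C@@H:7]1[CH:8]=[CH:3][CH2:9][CH:5]=[C:6]1C#N`. The atoms C7, C8, C3, C9, C5 and C6 then stand in one six-membered ring, with the cyano group on C6 and the silyl ether oxygen on C7. As drawn, from left to right, this step is a Diels-Alder reaction with an alkyne as the dienophile.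

How high is the saddle point? And does that height stay one number when the kind of energy, the level or the medium changes? A height needs its terms stated: unless the sentence names something else, read every energy as electronic energy at ωB97M-V/def2-TZVP on geometries from B3LYP-D3(BJ)/def2-SVP in the gas phase and every barrier as measured from the separated molecules. On those terms, the step has a 15.2 kcal/mol barrier in electronic energy above the separated molecules at ωB97M-V/def2-TZVP//B3LYP-D3(BJ)/def2-SVP in the gas phase.

What does the zero-point term do to that figure? Once it is counted, the calculation arrives at a 16.6 kcal/mol barrier in electronic energy with zero-point energy above the separated molecules at ωB97M-V/def2-TZVP//B3LYP-D3(BJ)/def2-SVP in the gas phase. And the enthalpy? Here the step shows a 15.7 kcal/mol barrier in enthalpy above the separated molecules at ωB97M-V/def2-TZVP//B3LYP-D3(BJ)/def2-SVP in the gas phase. Free energy is the next question, with every vibration treated as harmonic. That treatment yields a 28.8 kcal/mol barrier in free energy (harmonic, 1 atm) above the separated molecules at ωB97M-V/def2-TZVP//B3LYP-D3(BJ)/def2-SVP in the gas phase.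

How are the soft vibrations to be handled? The treatment of low modes after Grimme gives each vibration an entropy between that of a harmonic oscillator and that of a free rotor, the closer to the rotor the softer the vibration, while zero-point energy and enthalpy stay harmonic. With it, the step has a 29.0 kcal/mol barrier in free energy (low modes after Grimme, 1 atm) above the separated molecules at ωB97M-V/def2-TZVP//B3LYP-D3(BJ)/def2-SVP in the gas phase.

What remains among the kinds of energy is the standard state. Under the other standard state, the harmonic treatment yields a 26.9 kcal/mol barrier in free energy (harmonic, 1 M) above the separated molecules at ωB97M-V/def2-TZVP//B3LYP-D3(BJ)/def2-SVP in the gas phase. The low-mode treatment there comes out as a 27.1 kcal/mol barrier in free energy (low modes after Grimme, 1 M) above the separated molecules at ωB97M-V/def2-TZVP//B3LYP-D3(BJ)/def2-SVP in the gas phase.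

Now keep the geometries and ask what other levels say. On the geometries optimised at B3LYP-D3(BJ)/def2-SVP, the saddle point's and those of the minima on both sides, the barrier in electronic energy above the separated molecules in the gas phase comes to 5.9 kcal/mol at B3LYP-D3(BJ)/def2-SVP, 14.1 kcal/mol at M06-2X/def2-TZVP, 7.9 kcal/mol at PBE0-D3(BJ)/def2-TZVP, 11.0 kcal/mol at ωB97X-D/def2-SVP and 15.2 kcal/mol at ωB97M-V/def2-TZVP. How far does each stand from the level that made the geometries? In electronic energy in the gas phase, the change from B3LYP-D3(BJ)/def2-SVP to M06-2X/def2-TZVP//B3LYP-D3(BJ)/def2-SVP raises the barrier, counted from the separated molecules, by 8.2 kcal/mol. Likewise, in electronic energy in the gas phase, the change from B3LYP-D3(BJ)/def2-SVP to PBE0-D3(BJ)/def2-TZVP//B3LYP-D3(BJ)/def2-SVP raises the barrier, counted from the separated molecules, by 2.0 kcal/mol. And in electronic energy in the gas phase, the change from B3LYP-D3(BJ)/def2-SVP to ωB97X-D/def2-SVP//B3LYP-D3(BJ)/def2-SVP raises the barrier, counted from the separated molecules, by 5.1 kcal/mol.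

Does the medium move the saddle point against the separated molecules? At B3LYP-D3(BJ)/def2-SVP, in electronic energy, a conductor-like polarizable continuum model of acetonitrile in place of the gas phase moves the barrier, counted from the separated molecules, by 0.8 kcal/mol: the two values count as about the same. With a second model, at B3LYP-D3(BJ)/def2-SVP, in electronic energy, the SMD (solvation model based on density) continuum model of acetonitrile in place of the gas phase moves the barrier, counted from the separated molecules, by 0.2 kcal/mol: the two values count as about the same. For the other solvent, at B3LYP-D3(BJ)/def2-SVP, in electronic energy, a conductor-like polarizable continuum model of toluene in place of the gas phase moves the barrier, counted from the separated molecules, by 0.6 kcal/mol: the two values count as about the same. And with its second model, at B3LYP-D3(BJ)/def2-SVP, in electronic energy, the SMD (solvation model based on density) continuum model of toluene in place of the gas phase moves the barrier, counted from the separated molecules, by 0.0 kcal/mol: the two values count as about the same.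

Where does the step lead? The step closes with a reaction energy that comes to -63.8 kcal/mol in electronic energy between the minima at the two ends of the path at ωB97M-V/def2-TZVP//B3LYP-D3(BJ)/def2-SVP in the gas phase. The geometry's own level gives a reaction energy that comes to -60.1 kcal/mol in electronic energy between the minima at the two ends of the path at B3LYP-D3(BJ)/def2-SVP in the gas phase.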